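What happens in this step, bond by bond, and what does its barrier tell me for a next step of the same class?

Start with the drawing, which is all we need for the moment: `[OH+]=C([CH:8]=[CH2:6])/[C:4](C(F)(F)F)=[CH:3]/Cl>>OC1=[C:4](C(F)(F)F)[C@H:3](Cl)[CH2:6][CH+:8]1`. As drawn, from left to right, this step is a Nazarov cyclisation.

Look first at what sits on and next to the reacting atoms. C3 carries one hydrogen and a chlorine atom. Its double-bond partner, C4, carries a trifluoromethyl group. C4 is also joined to an unlabelled central carbon, and that carbon has a double bond to an oxygen that holds one hydrogen and the formal positive charge. The third neighbour of the central carbon is C8, which carries one hydrogen and has a double bond to C6, a methylene end.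

So the reactant `[CH2:6]=[CH:8]C(=[OH+])/[C:4](=[CH:3]/Cl)C(F)(F)F` is a cation built on an open chain of five carbons: C6, C8, the central carbon, C4 and C3. One carbon-carbon double bond stands on each side of the central carbon, and the two chain ends, C6 and C3, have no bond between them.

Those two ends are where the step acts, so a ring closes. C6-C3 forms, joining the methylene end to the carbon that bears chlorine. C6-C8 drops to a single bond, and C4-C3 drops to a single bond.

What is new in the product `OC1=[C:4](C(F)(F)F)[C@H:3](Cl)[CH2:6][CH+:8]1` is a five-membered ring of carbons. The oxygen is now a neutral hydroxyl group on the central carbon, which has a double bond to C4. C3 is a stereocentre in the ring, C6 is a ring methylene, and the formal positive charge stands on C8.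

Geometries from B3LYP-D3(BJ)/def2-SVP; on them electronic energies in the gas phase, barriers from the reactant at its lowest located minimum. -1.2 kcal/mol: by so much this step's barrier moves from B3LYP/def2-SVP, 22.1 kcal/mol, to B3LYP-D3(BJ)/def2-SVP, 20.9 kcal/mol. Its class, 130 steps computed alike, has a median of -1.5 kcal/mol for that change, with eight of ten from -2.3 kcal/mol to -0.6 kcal/mol: this step lies inside that span. In eight of ten or more of these steps the class's median, added to the barrier at B3LYP/def2-SVP, gave the barrier at B3LYP-D3(BJ)/def2-SVP to within 0.9 kcal/mol: on a next step of the class computed alike allow for that much. This step's own sum, 20.6 kcal/mol, misses its barrier at B3LYP-D3(BJ)/def2-SVP by 0.3 kcal/mol: within the allowance; without the median added the miss is 1.2 kcal/mol; this step is one of the 130 steps counted.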